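Start with the drawing: `Fc1ccc([N:7]=[N+:8]=[N-:3])cc1.c1coc(C[C:9]#[CH:2])n1>>Fc1ccc(-[n:7]2[n:8][n:3][c:9](Cc3ncco3)[cH:2]2)cc1`. I read the azide from its ring end. N7 sits directly on a benzene ring, and that ring carries fluorine para to N7. N8 is the middle nitrogen, with the formal positive charge. N3 is the terminal nitrogen, with the formal negative charge. Now the alkyne. C2 is its terminal carbon and carries one hydrogen. C9 is its inner carbon and carries a methylene group, and that methylene is bonded to an oxazole ring, at the ring carbon between oxygen and nitrogen. So the ends pair up: N7-C2 forms and N3-C9 forms. The product `Fc1ccc(-n2cc(Cc3ncco3)nn2)cc1` holds a new five-membered ring with three nitrogens in a row.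

As drawn, from left to right, this step is a 1,3-dipolar cycloaddition of an azide to an alkyne.

I have three things open. How high is the saddle point of this step? How far does that height move when I keep the structures and change the level? And what happens to it when I change the medium?

I settle the terms now: unless something else is named, an energy here is an electronic energy at ωB97M-V/def2-TZVP on geometries from B3LYP-D3(BJ)/def2-SVP in the gas phase and a barrier is counted from the separated molecules. I take the height on those terms. The step faces a 19.5 kcal/mol barrier above the separated molecules, in electronic energy at ωB97M-V/def2-TZVP//B3LYP-D3(BJ)/def2-SVP in the gas phase.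

Now I keep the structures and change the level. Level after level on the same structures (the saddle point and the minima on both sides, from B3LYP-D3(BJ)/def2-SVP), the barrier in electronic energy above the separated molecules in the gas phase reads 13.8 kcal/mol at B3LYP-D3(BJ)/def2-SVP, 17.9 kcal/mol at M06-2X/6-31G(d), 13.8 kcal/mol at PBE0-D3(BJ)/def2-SVP, 21.5 kcal/mol at ωB97X-D/def2-TZVP and 19.5 kcal/mol at ωB97M-V/def2-TZVP. I measure each against the level that made the geometries. For the first comparison, from B3LYP-D3(BJ)/def2-SVP to M06-2X/6-31G(d)//B3LYP-D3(BJ)/def2-SVP the barrier, counted from the separated molecules, rises by 4.1 kcal/mol; both barriers are in electronic energy in the gas phase. Next, from B3LYP-D3(BJ)/def2-SVP to PBE0-D3(BJ)/def2-SVP//B3LYP-D3(BJ)/def2-SVP the barrier, counted from the separated molecules, moves by 0.0 kcal/mol: the two values count as about the same; both barriers are in electronic energy in the gas phase. Then the third comparison: from B3LYP-D3(BJ)/def2-SVP to ωB97X-D/def2-TZVP//B3LYP-D3(BJ)/def2-SVP the barrier, counted from the separated molecules, rises by 7.7 kcal/mol; both barriers are in electronic energy in the gas phase.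

I leave the levels there and turn to the medium. Going from the gas phase to a conductor-like polarizable continuum model of acetonitrile at B3LYP-D3(BJ)/def2-SVP, in electronic energy, raises the barrier, counted from the separated molecules, by 1.7 kcal/mol. I keep the same solvent and switch the model: going from the gas phase to the SMD (solvation model based on density) continuum model of acetonitrile at B3LYP-D3(BJ)/def2-SVP, in electronic energy, moves the barrier, counted from the separated molecules, by 0.7 kcal/mol: the two values count as about the same. I change the solvent and keep that model: going from the gas phase to the SMD (solvation model based on density) continuum model of toluene at B3LYP-D3(BJ)/def2-SVP, in electronic energy, moves the barrier, counted from the separated molecules, by 0.2 kcal/mol: the two values count as about the same.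

That leaves the question of where the step leads. The path shows a reaction energy that comes to -65.7 kcal/mol between the minima at the two ends of the path, in electronic energy at B3LYP-D3(BJ)/def2-SVP in the gas phase. The path also shows a reaction energy that comes to -67.7 kcal/mol between the minima at the two ends of the path, in electronic energy at ωB97M-V/def2-TZVP//B3LYP-D3(BJ)/def2-SVP in the gas phase.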